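Before any energy, what do the drawn structures settle? In `CO[B:7](OC)[CH2:1][CH:3]=[CH2:6]` the boron B7 carries two methoxy groups and the allyl carbon C1. C1 is joined to C3, and C3 is joined to the terminal methylene carbon C6 by a double bond. In `c1coc([CH:9]=[O:8])n1` the carbonyl carbon C9 carries one hydrogen and an oxazole ring, and O8 is its carbonyl oxygen. Which bonds must change? C6-C9 forms, B7-O8 forms and C1-B7 breaks. C3-C1 rises to a double bond, C6-C3 drops to a single bond, and O8-C9 drops to a single bond.

Is there a fork at all, if both routes change the same bonds? There is one, and it goes by name: the reacting atoms form a ring of six atoms at the transition state, a chair on one path and a boat on the other. The chair path ends at `[CH2:1]=[CH:3][CH2:6][C@H:9]([O:8][B:7](OC)OC)c1ncco1` and the boat path at `[CH2:1]=[CH:3][CH2:6][C@@H:9]([O:8][B:7](OC)OC)c1ncco1`, two products drawn with opposite configuration at C9. These are mirror images, and the hand drawn is arbitrary: each path gives both.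

What could be said ahead of any calculation? The forecaster reasoned that such a ring should strongly prefer the chair, with the partners staggered around the forming and breaking bonds. The forecaster argued that the boat would stack the two unsaturated halves over one another and eclipse the groups on C1 and C6 with those on B7 and C9. The forecaster judged that the methoxy groups on boron would be too small to trouble the chair. The forecaster expected that the chair path would have the lower barrier, and it reasoned that eclipsing and lost orbital alignment would be the main cost of the boat.

The level is ωB97M-V/def2-TZVP//B3LYP-D3(BJ)/def2-SVP in the gas phase and the energies are given in electronic energy, unless something else is named; a barrier is counted from the separated molecules. On the order of the two barriers, the blind forecast that the chair path would have the lower barrier holds: the barrier in electronic energy above the separated molecules at ωB97M-V/def2-TZVP//B3LYP-D3(BJ)/def2-SVP in the gas phase on the chair path, 4.4 kcal/mol, is lower than that on the boat path, 10.9 kcal/mol. The blind forecast of 6.0 kcal/mol for the gap by which the chair path would lie below the other, both barriers taken in electronic energy above the separated molecules at ωB97M-V/def2-TZVP//B3LYP-D3(BJ)/def2-SVP in the gas phase, came out 0.5 kcal/mol too small, which counts as a hit.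

Set side by side, the chair path is favoured over the boat path, of the paths computed, and the barrier in electronic energy above the separated molecules at ωB97M-V/def2-TZVP//B3LYP-D3(BJ)/def2-SVP in the gas phase of the boat path lies 6.5 kcal/mol above that of the chair path.

Is the gap already present in the products? The ends of the two paths need checking before any transition state is read. The reaction energy in electronic energy between the separate, relaxed molecules of the two sides at ωB97M-V/def2-TZVP//B3LYP-D3(BJ)/def2-SVP in the gas phase on the chair path, -45.4 kcal/mol, and that on the boat path, -44.9 kcal/mol, are about the same. The small difference between the two enantiomers can only come from the conformers computed.

Next come the transition states themselves. By bond order is meant the Wiberg bond order in the IAO basis, by charge the IAO charge, at B3LYP-D3(BJ)/def2-SVP. How far has each bond travelled, and does one run ahead of the others? Compare B7-O8 with C1-B7 on each path: at the chair transition state, C1-B7 is less advanced than B7-O8, and at the boat transition state, C1-B7 is less advanced than B7-O8. Then set B7-O8 beside C6-C9: at the chair transition state, B7-O8 is further along than C6-C9, and at the boat transition state, C6-C9 is less advanced than B7-O8.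

Does the ring shape alter how far the bonds have come? Across the two shapes, the share of its change in bond order that B7-O8 has made at the chair transition state, 58%, is smaller than that at the boat transition state, 66%, and the share of its change in bond order that C1-B7 has made at the boat transition state, 37%, is larger than that at the chair transition state, 28%. Of the other quantities at hand, the two paths are about the same in the share of its change in bond order that C6-C9 has made, the charge on C6, the charge on C1, the charge on B7, the charge on O8 and the charge on C9, all at the transition state.

One question remains for a sceptic: how do the two barriers stand at the level used for the geometries? The barrier in electronic energy above the separated molecules at B3LYP-D3(BJ)/def2-SVP in the gas phase on the chair path, -1.7 kcal/mol, is lower than that on the boat path, 3.2 kcal/mol.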